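Start with what the forecaster could see: the structures, the bonds that change, the level and the medium. What could it not see? Any number of the calculation. You stand in the same place for the moment. Here is the reaction as drawn: `O=[N+]([O-])c1ccc[c:6]2c1[c:10]([C:5](=[O:9])[O-:8])[n:7][o:4]2>>[O:9]=[C:5]=[O:8].O=[N+]([O-])c1ccc[c:6]([O-:4])c1[C:10]#[N:7]`.

As drawn, from left to right, this step is a Kemp decarboxylation, in which a 1,2-benzisoxazole-3-carboxylate loses carbon dioxide in one step as the N-O bond breaks.

Read the left side with me. A five-membered ring holds C10, N7, O4, C6 and one further carbon, and it is fused to a six-membered ring that carries the nitro group. C10 bears the carboxylate, whose carbon is C5. What must go? Two bonds break, C5-C10 and N7-O4. On the right you find C5 in carbon dioxide, C10 and N7 in a cyano group, and O4 as a negatively charged oxygen on C6.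

How would somebody reason from the drawing alone? The forecaster reasoned that electrons would run from the departing carboxylate through C10 and N7 into the breaking N7-O4. The forecaster expected C5-C10 to be stretched well past its resting length, since it reasoned that the driving force came chiefly from releasing linear carbon dioxide. The forecaster reasoned that N7-O4 would lag, since that bond should break only as negative charge arrived at N7; it expected a moderate stretch there. The forecaster reasoned that a steep slope beyond the loosened C5-C10 would keep the saddle from being late, and that the real bond loss required would keep it from being very early. It expected a saddle at intermediate progress. What of the barrier? The forecaster reasoned that a poorly solvated carboxylate should be eager to lose carbon dioxide, and that this would keep the climb down in a non-protic medium.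

Now to the calculation. The charges are IAO charges and the bond orders are of Wiberg's kind, in the IAO basis, at B3LYP-D3(BJ)/ma-def2-SVP (with p functions on hydrogen). The path has a single stage, and its saddle point has a single imaginary frequency of 463i cm-1. What moves in that mode? Of the stretching of the two breaking bonds in the imaginary mode, C5-C10 makes up 51%.

Take the carbon-carbon bond. You begin with C5-C10 measuring 1.53 Å at the reactant end of the path and arrive at C5-C10 measuring 1.87 Å at the transition state. On this distance, the forecast of 2.05 Å for C5-C10 is 0.18 Å longer than the calculated value.

Now the ring bond. You begin with N7-O4 measuring 1.41 Å at the reactant end of the path and arrive at N7-O4 measuring 2.00 Å at the transition state. The forecast of 1.70 Å for N7-O4 is 0.30 Å shorter than the calculated value.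

How far have the bonds come at the saddle? The bond order of C5-C10 at the transition state, 0.46, and that of N7-O4, 0.42, are about the same. At the carbon dioxide end you find an O8-C5 bond order of 1.67 at the transition state and an O9-C5 bond order of 1.70. At the ring end you find a C10-N7 bond order of 2.13 and an O4-C6 bond order of 1.34. The ring oxygen carries -0.20 e on O4 at the reactant end of the path, then -0.47 e on O4 at the transition state. C5-C10 has covered 49% of the way to its product bond order, and N7-O4 has covered 61% of the way to its product bond order. The forecast that N7-O4 would lag does not hold: on this measure it is ahead. The two breaking bonds have made 55% of their change in bond order on average. The blind forecast that the transition state would be central holds: the transition state is central.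

Now the energies. The level is ωB97M-V/def2-TZVP//B3LYP-D3(BJ)/ma-def2-SVP (with p functions on hydrogen) in a conductor-like polarizable continuum model of acetonitrile and the energies are given in electronic energy, unless something else is named; a barrier is counted from the reactant at its lowest located minimum; the geometries were optimised in that medium too. For the whole step the calculation has a -25.5 kcal/mol reaction energy in electronic energy between the separate, relaxed molecules of the two sides at ωB97M-V/def2-TZVP//B3LYP-D3(BJ)/ma-def2-SVP (with p functions on hydrogen) in a conductor-like polarizable continuum model of acetonitrile. How does the continuum enter the height of the saddle? Going from the gas phase to a conductor-like polarizable continuum model of acetonitrile at B3LYP-D3(BJ)/ma-def2-SVP (with p functions on hydrogen), both on the geometries optimised in a conductor-like polarizable continuum model of acetonitrile, in electronic energy, raises the barrier, counted from the reactant at its lowest located minimum, by 14.7 kcal/mol. And the height itself? Keeping the structures of the saddle point and of the minima on both sides as B3LYP-D3(BJ)/ma-def2-SVP (with p functions on hydrogen) gave them, the barrier in electronic energy above the reactant at its lowest located minimum in a conductor-like polarizable continuum model of acetonitrile is 20.6 kcal/mol at B3LYP-D3(BJ)/ma-def2-SVP (with p functions on hydrogen), 17.4 kcal/mol at B3LYP-D3(BJ)/def2-TZVP, 27.1 kcal/mol at M06-2X/def2-TZVP, 26.4 kcal/mol at ωB97X-D/def2-TZVP and 26.5 kcal/mol at ωB97M-V/def2-TZVP. The blind forecast of 19.0 kcal/mol for the barrier in electronic energy above the reactant at its lowest located minimum at ωB97M-V/def2-TZVP//B3LYP-D3(BJ)/ma-def2-SVP (with p functions on hydrogen) in a conductor-like polarizable continuum model of acetonitrile lies 7.5 kcal/mol under the calculated value.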